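`F[C:1]([CH:2]=[CH2:6])=[CH2:5].CC/[CH:3]=[CH:7]/C=O>>CC[C@H:3]1[CH2:6][CH:2]=[C:1](F)[CH2:5][C@@H:7]1C=O`

`F[C:1]([CH:2]=[CH2:6])=[CH2:5].O=C/[CH:7]=[CH:3]/C(F)(F)F>>O=C[C@H:7]1[CH2:5][C:1](F)=[CH:2][CH2:6][C@@H:3]1C(F)(F)F`

The two reactions shown share their class: either one, taken from left to right as drawn, is a Diels-Alder reaction.

Both the ethyl member and the trifluoromethyl member start from the same diene, `F[C:1]([CH:2]=[CH2:6])=[CH2:5]`, which carries fluorine on C1, and from a partner with the double bond C3-C7 and a formyl group on C7. On the left-hand side stand these two separate molecules, the partner being `CC/[CH:3]=[CH:7]/C=O` for the ethyl member and `O=C/[CH:7]=[CH:3]/C(F)(F)F` for the trifluoromethyl member. On the right-hand side stands one molecule in each reaction: `CC[C@H:3]1[CH2:6][CH:2]=[C:1](F)[CH2:5][C@@H:7]1C=O` for the ethyl member and `O=C[C@H:7]1[CH2:5][C:1](F)=[CH:2][CH2:6][C@@H:3]1C(F)(F)F` for the trifluoromethyl member. Each of these holds a ring of six carbons, running C3, C6, C2, C1, C5, C7. The bonds that the right-hand side has and the left-hand side has not are C6-C3 and C5-C7. C1-C5, C2-C6 and C3-C7 each drop to a single bond, and C2-C1 rises to a double bond. The one group that is changed is the substituent on C3: an ethyl group in the ethyl member, a trifluoromethyl group in the trifluoromethyl member. On each side it sits directly on C3, an atom whose bonds change: on the left-hand side on a carbon of the double bond C3-C7, on the right-hand side on a ring carbon.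

Reaction energies are ranked with their signs, the more negative being the lower, and not ranked at 1.0 kcal/mol or less apart; the same structures, those optimised at B3LYP-D3(BJ)/def2-SVP, are used at both levels; neither the kind of energy nor the medium changes: each number is an electronic reaction energy in the gas phase; right-hand side less left-hand side, taken between the separate, relaxed molecules of the two sides: that is either member's reaction energy. The ethyl member has a reaction energy of -41.1 kcal/mol at B3LYP-D3(BJ)/def2-SVP, the trifluoromethyl member one of -49.3 kcal/mol; the two differ by 8.2 kcal/mol, with the trifluoromethyl member the lower. At B3LYP-D3(BJ)/def2-TZVP the ethyl member shows a reaction energy of -32.7 kcal/mol, the trifluoromethyl member one of -39.4 kcal/mol; the two differ by 6.7 kcal/mol, with the trifluoromethyl member the lower. On paper, the trifluoromethyl member's reaction forwards and the ethyl member's backwards add up to an exchange, whose energy is the trifluoromethyl member's reaction energy less the ethyl member's. The shifts from B3LYP-D3(BJ)/def2-SVP to B3LYP-D3(BJ)/def2-TZVP are +8.4 kcal/mol (the ethyl member) and +9.9 kcal/mol (the trifluoromethyl member); with its sign, the difference is -8.2 kcal/mol before and -6.7 kcal/mol after the change, 1.5 kcal/mol apart. From 3,825 reactions of this class 3,580 pairs were formed and counted: by size, reaction energies shift by 7.7 kcal/mol in the median and differences change by 0.4 kcal/mol; eight in ten differences change by no more than 0.9 kcal/mol; 2,304 pairs can be ranked at B3LYP-D3(BJ)/def2-SVP, and at B3LYP-D3(BJ)/def2-TZVP the ranking is unchanged in 2,049, reversed in 27 and lost, as too close, in 228; this pair is part of that count. Looking ahead to the next pair of this class, the difference at B3LYP-D3(BJ)/def2-TZVP can be put equal to the one at B3LYP-D3(BJ)/def2-SVP, a rule that is off by 0.9 kcal/mol or less eight times out of ten; in 2,049 of the 2,304 ranked pairs the lower member stays the same; the 0.4 kcal/mol of a difference compares with 7.7 kcal/mol for a reaction energy on its own: at least double; whether either level is right in itself, these counts do not say. This pair: a change of 1.5 kcal/mol in the difference, outside the 0.9 kcal/mol that covers eight pairs in ten; the ranking is the same both times: the trifluoromethyl member lies lower at B3LYP-D3(BJ)/def2-SVP and at B3LYP-D3(BJ)/def2-TZVP.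

How often such an estimate holds was counted on some computed cases of the class; for further cases it may hold less often.

The reaction energies are better taken from ωB97M-V/def2-TZVP, which on the same geometries gives -42.5 kcal/mol for the ethyl member and -49.4 kcal/mol for the trifluoromethyl member.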